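How high is the barrier of this step, and how far along is its transition state: `CC(=O)[C@@H:9]1[C:5](=O)[O:7][C:4]1=C(C)C>>CC(=O)[CH:9]=[C:4]=C(C)C.O=[C:5]=[O:7]`?

Start with what a forecaster could and could not see. It was shown the structures and the bonds that change. It was shown no number from the calculation. You and I can begin from the same drawing.

As drawn, from left to right, this step is a loss of carbon dioxide from a 4-alkylidene beta-lactone to an allene.

The ring has four atoms: C9, C5, O7 and C4. C5 carries a carbonyl oxygen. C9 carries an acetyl group and one hydrogen. C4 carries a double bond to a carbon with two methyl groups. As drawn, C9-C5 and O7-C4 break. C5 leaves with O7 and its carbonyl oxygen as carbon dioxide, and C5-O7 rises to a double bond. C9-C4 rises to a double bond as well, and the double bond already on C4 stays, so C4 ends up in the middle of the allene.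

Now follow the forecaster's thinking. The forecaster reasoned that C9 would acquire carbanion character as C9-C5 lengthened. It argued that the acetyl carbonyl could delocalize that charge as an enolate. The forecaster expected C9-C5 to be considerably stretched at the transition state. The forecaster reasoned that O7-C4 should only be starting to lengthen, because its cleavage would leave a vinylic position electron-poor. It thought that the dimethyl-substituted alkene could only partly help.

For the height, the forecaster assumed that the barrier would depend on how well the ring's groups stabilize partial charges. It reasoned that a stable carbon dioxide molecule and a cumulated double bond would lower the barrier below that of a plain saturated four-membered lactone. It still judged that the step would not be easy. The forecaster pictured the ring opened at C9-C5 and the carbon dioxide fragment still tethered through oxygen. It concluded that the transition state would be central.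

Now for what the calculation finds, beginning with the energy. Barriers are counted from the minimum at the reactant end of the path; unless something else is named they are given in electronic energy, in the gas phase, at ωB97M-V/def2-TZVP//B3LYP-D3(BJ)/def2-SVP. For this step the computed path has a barrier of 43.9 kcal/mol in electronic energy above the minimum at the reactant end of the path at ωB97M-V/def2-TZVP//B3LYP-D3(BJ)/def2-SVP in the gas phase. The blind forecast of 29.0 kcal/mol for the barrier in electronic energy above the minimum at the reactant end of the path at ωB97M-V/def2-TZVP//B3LYP-D3(BJ)/def2-SVP in the gas phase lies 14.9 kcal/mol under the calculated value. The step as drawn has a reaction energy of -6.3 kcal/mol in electronic energy between the minima at the two ends of the path at ωB97M-V/def2-TZVP//B3LYP-D3(BJ)/def2-SVP in the gas phase.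

Next, look at the saddle point itself, which has a single imaginary frequency of 747i cm-1. Its shape is s-cis: the carbonyl group on C9 has its oxygen on the same side of its bond to C9 as the forming double bond C9-C4. Charges are IAO charges and bond orders are Wiberg bond orders in the IAO basis, at B3LYP-D3(BJ)/def2-SVP. Along the path the bonds change in one stage, with a synchronicity of 0.78 at the transition state. Of the stretching of the two breaking bonds in the imaginary mode, C9-C5 makes up 63%.

Take the two breaking bonds one at a time. The ring starts with C9-C5 at 1.54 Å at the reactant end of the path. The optimised saddle point has C9-C5 at 1.86 Å at the transition state. The forecast of 2.15 Å for C9-C5 is 0.29 Å longer than the calculated value.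

The other breaking bond starts with O7-C4 at 1.43 Å at the reactant end of the path. The optimised saddle point has O7-C4 at 2.09 Å at the transition state. The forecast of 1.72 Å for O7-C4 is 0.37 Å shorter than the calculated value.

Lengths are one measure, and the electrons give another. On the ring oxygen, the computed structures have a charge of -0.33 e on O7 at the reactant end of the path beside a charge of -0.47 e on O7 at the transition state. Its neighbour in the departing fragment has a charge of 0.53 e on C5 at the reactant end of the path beside a charge of 0.61 e on C5 at the transition state.

Last comes the question of how far the bonds have come. The breaking pair shows C9-C5 with a bond order of 0.48 and O7-C4 with a bond order of 0.23. Beside them stand C9-C4 with a bond order of 1.26 and C5-O7 with a bond order of 1.50. C9-C5 has covered 48% of the way to its product bond order, and O7-C4 has covered 76% of the way to its product bond order. The two breaking bonds have made 62% of their change in bond order on average. The blind forecast that the transition state would be central does not hold: the saddle point is late.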